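In `Cl[C:4]#[N+:8][O-:6].CN(C)[C:2]#[N:9]>>CN(C)[c:2]1[o:6][n:8][c:4](Cl)[n:9]1` you have two bonds to make, C4-N9 and O6-C2, and no bond drawn as one to break outright. The step drawn here, read from left to right, is a 1,3-dipolar cycloaddition of a nitrile oxide to a nitrile.

What are you looking at in each molecule? Take the nitrile oxide, `Cl[C:4]#[N+:8][O-:6]`, and read along its chain. C4 carries the chlorine and a triple bond to N8, N8 has a formal positive charge, and O6, joined to N8 by a single bond, has a formal negative charge. Now the nitrile, `CN(C)[C:2]#[N:9]`. C2 has a triple bond to N9, and on its other side stands a dimethylamino group, a nitrogen with two methyl groups. N9 carries nothing beyond its triple bond.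

Which end meets which? The ends of the nitrile oxide are C4 and O6, and the ends of the nitrile are C2 and N9. As drawn, C4 pairs with N9 and O6 pairs with C2. N8 takes no new partner and stands between C4 and O6 on both sides of the arrow. And the triple bonds? C4-N8 and N9-C2 are triple bonds in the reactants and ring bonds in the product. The reacting atoms are C4, N8, O6, C2 and N9, and at the saddle point they form a ring of five atoms.

What is new in the product, `CN(C)[c:2]1[n:9][c:4](Cl)[n:8][o:6]1`? A five-membered ring closed by the two new bonds, with the formal charges gone. C4 bears the chlorine between N8 and N9, and C2 bears the dimethylamino group between O6 and N9.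

Barriers from the separated molecules, in electronic energy, in the gas phase, on geometries optimised at B3LYP-D3(BJ)/def2-SVP. The barrier of this step: 5.4 kcal/mol at B3LYP-D3(BJ)/def2-SVP; 7.5 kcal/mol at B3LYP-D3(BJ)/def2-TZVP; the move, +2.1 kcal/mol. Eight of ten of the 56 steps of its class computed alike show a move between +1.9 kcal/mol and +3.4 kcal/mol, with a median of +2.6 kcal/mol: this step lies inside that span. Add the class's median to a barrier at B3LYP-D3(BJ)/def2-SVP: in eight of ten or more of these steps the sum lay within 0.8 kcal/mol of the barrier at B3LYP-D3(BJ)/def2-TZVP; on a next step of the class allow for as much. On this step itself 5.4 kcal/mol with the median added gives 8.0 kcal/mol, 0.5 kcal/mol from the 7.5 kcal/mol at B3LYP-D3(BJ)/def2-TZVP: within that allowance; with nothing added the two barriers lie 2.1 kcal/mol apart; this step is one of the 56 steps counted.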